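The forecaster could see the two structures, the bonds that change, the level, the medium and what was being asked; it could see no number from the calculation. For later me, the same view comes first. The step as drawn: `c1ccc([C:2]#[N+:6][S-:5])cc1.CS[C:9](C)=[CH2:4]>>CS[C@:9]1(C)[C:2](c2ccccc2)=[N:6][S:5][CH2:4]1`. The step drawn here, read from left to right, is a 1,3-dipolar cycloaddition of a nitrile sulfide to an alkene. Partner A is `[S-:5][N+:6]#[C:2]c1ccccc1`, which bears C2, S5 and N6, and partner B is `[CH2:4]=[C:9](C)SC`, which bears C4 and C9.

Reading the drawing: in partner A the chain runs C2, N6, S5, and C2 carries the phenyl ring. In partner B, C9 carries a methyl group and a methylthio group, and C4 is the methylene end of the double bond. Two bonds form, C2-C9 and S5-C4. C9-C4 drops to a single bond. The product holds a five-membered ring, with a carbon-nitrogen double bond in it and a quaternary ring carbon that keeps the methyl and methylthio groups.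

The forecaster reasoned that partner A was a fragile, high-energy dipole whose additions should be facile. It reasoned that the methylthio group would push electron density onto C4. That would make C4 the nucleophilic end of partner B and C9 the electrophilic end. The forecaster expected the richest end of the dipole to be S5. It concluded that the matched pairing would be S5 with C9 and C2 with C4. The forecaster judged that the drawn pairing was the reverse, with poor electronic complementarity. It thought that C2 with its phenyl ring would also have a hard approach to a C9 bearing two substituents. The forecaster concluded that the barrier should therefore sit above the level a nitrile sulfide would otherwise show.

The forecaster reasoned that C2-C9 should be the shorter forming bond, since a carbon-carbon bond should be shorter by nature than a carbon-sulfur bond. The forecaster pictured the soft sulfur reaching C4 from a greater distance. The forecaster argued that a reactive dipole and a strongly exothermic step should give a transition state close to the reactants, with both bonds still long. It concluded that the saddle point would be early.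

Now the calculation's side. Unless the sentence names something else, read every energy as electronic energy at ωB97M-V/def2-TZVP on geometries from B3LYP-D3(BJ)/def2-SVP in the gas phase and every barrier as measured from the separated molecules. Seen from end to end, the path runs in one stage. The two ends of the step come first: the calculation has a reaction energy that comes to -47.6 kcal/mol between the separate, relaxed molecules of the two sides, in electronic energy at ωB97M-V/def2-TZVP//B3LYP-D3(BJ)/def2-SVP in the gas phase.

Next, the saddle point, where the calculation places a 14.3 kcal/mol barrier above the separated molecules, in electronic energy at ωB97M-V/def2-TZVP//B3LYP-D3(BJ)/def2-SVP in the gas phase. The blind forecast of 15.0 kcal/mol for the barrier in electronic energy above the separated molecules at ωB97M-V/def2-TZVP//B3LYP-D3(BJ)/def2-SVP in the gas phase lies 0.7 kcal/mol over the calculated value and counts as a hit.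

On to the geometry there. On the carbon-carbon side, the optimised structure has a C2-C9 distance of 2.28 Å at the transition state. The forecast of 2.35 Å for C2-C9 is 0.07 Å longer than the calculated value and counts as a hit. On the sulfur side, the same structure has an S5-C4 distance of 2.59 Å. The forecast of 2.50 Å for S5-C4 is 0.09 Å shorter than the calculated value and counts as a hit. For scale, the closed ring has a C2-C9 distance of 1.54 Å at the product end of the path and an S5-C4 distance of 1.84 Å.

The motion across the saddle point comes with a single imaginary frequency of 413i cm-1. Of the stretching of the two forming bonds in the imaginary mode, C2-C9 makes up 76%.

Bond orders next: by bond order is meant the Wiberg bond order in the IAO basis, by charge the IAO charge, at B3LYP-D3(BJ)/def2-SVP. The two forming bonds stand at a C2-C9 bond order of 0.29 at the transition state and an S5-C4 bond order of 0.33. The two bonds that start out multiple stand at a C2-N6 bond order of 2.11 and a C9-C4 bond order of 1.56. How far have the forming bonds come? C2-C9 has covered 30% of the way to its product bond order, and S5-C4 has covered 33% of the way to its product bond order. S5-C4 and C2-C9 are about equally far along at the transition state. The two forming bonds have made 32% of their change in bond order on average at the transition state. The blind forecast that the transition state would be early holds: the saddle point is early.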